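Look at what sits on the reacting atoms of `C/[N:5]=[N+:2](\C)[N-:4]C(=O)C(F)(F)F`. You see a chain of three nitrogens. N5 at one end carries a methyl group and a double bond to N2. N2 in the middle carries a second methyl group and the formal positive charge. N4 at the other end carries the formal negative charge and a trifluoroacetyl group. Now take `CO[C:9]#[CH:8]`. Here C9 carries a methoxy group, C8 carries a hydrogen, and a triple bond joins the two.

What can these two molecules do? Each brings two reacting ends, and that allows two pairings. Path 2 is this one: `C/[N:5]=[N+:2](\C)[N-:4]C(=O)C(F)(F)F.CO[C:9]#[CH:8]>>CO[C:9]1=[CH:8][N:4](C(=O)C(F)(F)F)[N:2](C)[N:5]1C`. The new bonds are N5-C9 and N4-C8. In its product the trifluoroacetyl group on N4 stands beside C8, the ring carbon with the hydrogen, and the methoxy-bearing C9 stands beside the methyl-bearing N5. Path 1 is the other pairing: `C/[N:5]=[N+:2](\C)[N-:4]C(=O)C(F)(F)F.CO[C:9]#[CH:8]>>CO[C:9]1=[CH:8][N:5](C)[N:2](C)[N:4]1C(=O)C(F)(F)F`. Here N5-C8 and N4-C9 form. That puts N4, with its trifluoroacetyl group, directly beside the methoxy-bearing C9. On both paths N5-N2 drops to a single bond, and the triple bond between the two carbons drops to a double bond. On both, the reacting atoms form a ring of five atoms at the transition state.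

Which pairing would you pick from the drawings alone? The forecaster reasoned that the trifluoroacetyl group would pull charge away from N4. It reasoned that N5 would keep its nucleophilic character. The forecaster thought that the methoxy oxygen would push density onto C8 and would leave C9 the electron-poor end. The forecaster argued that N5 should attack C9 and that C8 should close onto N4. It judged that the trifluoroacetyl group beside the substituted C9 would count against path 1. The forecaster expected that path 2 would have the lower barrier.

Energies are given in electronic energy at ωB97M-V/def2-TZVP//B3LYP-D3(BJ)/def2-SVP in the gas phase, unless something else is named, and a barrier is counted from the separated molecules. The blind forecast that path 2 would have the lower barrier does not hold: the barrier in electronic energy above the separated molecules at ωB97M-V/def2-TZVP//B3LYP-D3(BJ)/def2-SVP in the gas phase on path 1, 11.6 kcal/mol, and that on path 2, 10.8 kcal/mol, are about the same.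

What separates the two barriers? The barrier in electronic energy above the separated molecules at ωB97M-V/def2-TZVP//B3LYP-D3(BJ)/def2-SVP in the gas phase of path 2 and that of path 1 lie 0.8 kcal/mol apart, which counts as about the same. Path 2 and path 1 lie too close to name a winner.

What do the two transition states look like? You have two pairs of bonds to watch, N5-C9 with N4-C8 on path 2 and N5-C8 with N4-C9 on path 1. For what comes now, charges are IAO charges and bond orders are Wiberg bond orders in the IAO basis, at B3LYP-D3(BJ)/def2-SVP. The transition state is early in both paths. How far have the forming bonds come? The mean share of their change in bond order that the two forming bonds have made at the transition state of path 1, 28%, and that at the transition state of path 2, 28%, are about the same.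

Do the two bonds of a pair keep pace with each other? The synchronicity at the transition state of path 1, 0.75, is smaller than that at the transition state of path 2, 0.91. N5-C9 and N4-C8 are about equally far along at the transition state of path 2.

Now turn to the charges, starting with the two outer nitrogens of the chain. The charge on N5 at the transition state of path 1, -0.16 e, is more positive than that at the transition state of path 2, -0.19 e. Then, the charge on N4 at the transition state of path 2, -0.25 e, is more positive than that at the transition state of path 1, -0.31 e. What about the two carbons? Path 1 shows -0.29 e on C8 at the transition state of path 1 and 0.17 e on C9. Path 2 shows -0.30 e on C8 at the transition state of path 2 and 0.15 e on C9.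

And the two products, once the rings are closed? The reaction energy in electronic energy between the separate, relaxed molecules of the two sides at ωB97M-V/def2-TZVP//B3LYP-D3(BJ)/def2-SVP in the gas phase on path 2, -69.9 kcal/mol, is lower than that on path 1, -66.9 kcal/mol.

Take one last look at the two barriers, this time with the energies of the geometry calculation: the barrier in electronic energy above the separated molecules at B3LYP-D3(BJ)/def2-SVP in the gas phase on path 2, 4.9 kcal/mol, is higher than that on path 1, 3.6 kcal/mol.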